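Let us start with what sits where. The step on the board is `C[C:8]#[N+:5][S-:9].C[C:1](C)=[CH:4]C1CC1>>C[C:8]1=[N:5][S:9][C:1](C)(C)[C@@H:4]1C1CC1`. On the left partner, a methyl group sits on C8, N5 carries a formal positive charge, and S9 carries a formal negative charge and has no other substituent. On the alkene, C1 bears two methyl groups, while C4 bears one hydrogen and a cyclopropyl group.

Two bonds form: C8-C4 and S9-C1. C4-C1 drops to a single bond. C8-N5 is drawn as a triple bond on the left and as a double bond on the right. The product holds a new five-membered ring, and the cyclopropyl group stays on it as a substituent.

As drawn, from left to right, this step is a 1,3-dipolar cycloaddition of a nitrile sulfide to an alkene.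

Now, when we say "the barrier" of this step, which number do we mean? How far apart do the kinds of energy stand for one saddle point? What happens when we keep the geometries and exchange the level of theory? And what does a continuum medium do?

We need a convention to begin with. The level is ωB97M-V/def2-TZVP//B3LYP-D3(BJ)/def2-SVP in the gas phase and the energies are given in electronic energy, unless something else is named; a barrier is counted from the separated molecules. On that convention the saddle point has a 12.2 kcal/mol barrier in electronic energy above the separated molecules at ωB97M-V/def2-TZVP//B3LYP-D3(BJ)/def2-SVP in the gas phase.

Let us go through the kinds of energy, one term at a time. With the zero-point term, we write a 13.0 kcal/mol barrier in electronic energy with zero-point energy above the separated molecules at ωB97M-V/def2-TZVP//B3LYP-D3(BJ)/def2-SVP in the gas phase. The next entry on the board is a 12.5 kcal/mol barrier in enthalpy above the separated molecules at ωB97M-V/def2-TZVP//B3LYP-D3(BJ)/def2-SVP in the gas phase. Free energy comes next, and here we write a 25.0 kcal/mol barrier in free energy (harmonic, 1 atm) above the separated molecules at ωB97M-V/def2-TZVP//B3LYP-D3(BJ)/def2-SVP in the gas phase. At the level of the geometries, going from electronic energy to free energy (harmonic, 1 atm) at B3LYP-D3(BJ)/def2-SVP in the gas phase raises the barrier, counted from the separated molecules, by 12.8 kcal/mol.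

What about the soft vibrations? The treatment after Grimme gives each vibration an entropy between that of a harmonic oscillator and that of a free rotor, nearer the rotor the softer the vibration, and it leaves zero-point energy and enthalpy harmonic. That treatment brings us to a 25.4 kcal/mol barrier in free energy (low modes after Grimme, 1 atm) above the separated molecules at ωB97M-V/def2-TZVP//B3LYP-D3(BJ)/def2-SVP in the gas phase.

Then there is the standard state. The harmonic treatment now gives a 23.1 kcal/mol barrier in free energy (harmonic, 1 M) above the separated molecules at ωB97M-V/def2-TZVP//B3LYP-D3(BJ)/def2-SVP in the gas phase. With the soft vibrations treated as before, we arrive at a 23.5 kcal/mol barrier in free energy (low modes after Grimme, 1 M) above the separated molecules at ωB97M-V/def2-TZVP//B3LYP-D3(BJ)/def2-SVP in the gas phase.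

Now we leave the structures alone and exchange the level. With the saddle point and the minima on both sides kept as optimised at B3LYP-D3(BJ)/def2-SVP, the barrier in electronic energy above the separated molecules in the gas phase comes to 7.4 kcal/mol at B3LYP-D3(BJ)/def2-SVP, 18.7 kcal/mol at B3LYP/6-31G(d), 8.0 kcal/mol at B3LYP-D3(BJ)/6-31G(d), 14.2 kcal/mol at ωB97X-D/def2-TZVP and 12.2 kcal/mol at ωB97M-V/def2-TZVP. Measured against the level of the geometries, the shifts read off one by one. Going from B3LYP-D3(BJ)/def2-SVP to B3LYP/6-31G(d)//B3LYP-D3(BJ)/def2-SVP, in electronic energy in the gas phase, raises the barrier, counted from the separated molecules, by 11.3 kcal/mol. Going from B3LYP-D3(BJ)/def2-SVP to B3LYP-D3(BJ)/6-31G(d)//B3LYP-D3(BJ)/def2-SVP, in electronic energy in the gas phase, moves the barrier, counted from the separated molecules, by 0.6 kcal/mol, which counts as about the same. Going from B3LYP-D3(BJ)/def2-SVP to ωB97X-D/def2-TZVP//B3LYP-D3(BJ)/def2-SVP, in electronic energy in the gas phase, raises the barrier, counted from the separated molecules, by 6.8 kcal/mol.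

Last, we turn to the continuum models. Going from the gas phase to a conductor-like polarizable continuum model of acetonitrile at B3LYP-D3(BJ)/def2-SVP, in electronic energy, raises the barrier, counted from the separated molecules, by 3.5 kcal/mol. Going from the gas phase to the SMD (solvation model based on density) continuum model of acetonitrile at B3LYP-D3(BJ)/def2-SVP, in electronic energy, raises the barrier, counted from the separated molecules, by 4.8 kcal/mol. Going from the gas phase to a conductor-like polarizable continuum model of toluene at B3LYP-D3(BJ)/def2-SVP, in electronic energy, raises the barrier, counted from the separated molecules, by 1.9 kcal/mol. Going from the gas phase to the SMD (solvation model based on density) continuum model of toluene at B3LYP-D3(BJ)/def2-SVP, in electronic energy, raises the barrier, counted from the separated molecules, by 3.7 kcal/mol.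

Where does the step lead? The ring closure has a reaction energy in electronic energy between the minima at the two ends of the path at ωB97M-V/def2-TZVP//B3LYP-D3(BJ)/def2-SVP in the gas phase that comes to -42.5 kcal/mol. The geometry level gives a reaction energy in electronic energy between the minima at the two ends of the path at B3LYP-D3(BJ)/def2-SVP in the gas phase that comes to -33.1 kcal/mol.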